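On the page the reaction reads `c1nc(c2c(n1)sc(c2)NC(/C=C/c1ccccc1)=O)Nc1cc([C:5]#[CH:1])ccc1.C1C(CCCC1)[N:2]=[N+:3]=[N-:9]>>O=C(/C=C/c1ccccc1)Nc1cc2c(s1)ncnc2Nc1cc(ccc1)-[c:5]1[n:2](C2CCCCC2)[n:3][n:9][cH:1]1`. The substrate is a long molecule, but the reacting group is easy to find. A benzene ring carries the carbon-carbon triple bond C1-C5, with the ring on C5 and a hydrogen on C1. That same benzene ring is linked through an amino nitrogen to a fused ring system holding a sulfur atom, and an amide sits on the fused system. In the cyclohexyl azide, N2 carries the cyclohexyl ring, N3 is the central nitrogen and N9 is the terminal one. As drawn, C1-N9 forms and C5-N2 forms. The product carries a new five-membered ring with three nitrogens in it. The drawing shows a cycloaddition of an azide to a terminal alkyne that gives the 1,5-triazole.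

The forecaster saw the drawings, the changing bonds, the method and the questions, and no number. The forecaster pictured both new bonds forming in one step. The forecaster reasoned that the azide and the alkyne must both bend away from linear, and that this distortion should be the main cost. The forecaster expected the cyclohexyl group on N2 to come close to the aryl ring on C5, and it thought this should cost a little energy. The forecaster thought the aryl ring on C5 should help the bending alkyne a little. The forecaster argued that the attraction between the two partners should be partly lost at the transition state, which should add to the barrier.

The two forming bonds called for a separate estimate. The forecaster reasoned that the bond to the substituted nitrogen N2 should be somewhat further formed than the bond to the terminal nitrogen N9. The forecaster judged that the group on N2 near C5 would reduce that difference without reversing it. The open terminal carbon C1 should meet N9 easily. The forecaster therefore expected C5-N2 to be the shorter of the two, with C1-N9 slightly longer.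

Both geometries and energies were obtained with OrbMol v2 (a neural network potential). The potential was trained to match ωB97M-V/def2-TZVPD. Energies and geometries both carry a correction from a small network taught on similar steps at the potential's target DFT level. The scale is gas-phase electronic energy, from the complex of the two partners.

The calculation returns a barrier that comes to 24.1 kcal/mol. The blind forecast of 23.0 kcal/mol for the barrier lies 1.1 kcal/mol under the calculated value. For the whole step there is a -69.0 kcal/mol reaction energy from start to end of the path. One conformer and arrangement of the partners was followed, and a lower one may exist.

Now the bonds themselves. Wiberg bond orders and charges are those of GFN2-xTB. The saddle point shows a bond order of 0.29 for C1-N9 at the saddle and a bond order of 0.23 for C5-N2. Alongside these stand a bond order of 2.53 for C1-C5, a bond order of 1.49 for N2-N3 and a bond order of 2.06 for N3-N9.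

The new ring of the product shows C1-N9 measuring 1.35 Å at the product end and C5-N2 at 1.35 Å at the path's end.

Back at the saddle point, the optimised structure has C1-N9 measuring 2.12 Å in the transition state. The forecast of 2.17 Å for C1-N9 is 0.05 Å longer than the calculated value. The partner bond in that structure is C5-N2 at 2.15 Å at the saddle. The forecast of 2.10 Å for C5-N2 is 0.05 Å shorter than the calculated value. The guess that C5-N2 would be further formed did not hold, as C1-N9 has the higher bond order and is slightly shorter at the saddle.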